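What actually happens to the atoms when these two molecules join? Let us read it off the drawing, `CC[CH:4]=[C:5]=O.CC[C:3](C)=[C:6]=O>>CC[C@@H:4]1[C:5](=O)[C@:3](C)(CC)[C:6]1=O`, beginning with the groups: C4 carries an ethyl group and a hydrogen, and C3 carries an ethyl group and a methyl group. As drawn, from left to right, this step is a [2+2] cycloaddition of two ketenes to a cyclobutane-1,3-dione. On the left stand two separate molecules, `CC[CH:4]=[C:5]=O` and `CC[C:3](C)=[C:6]=O`. In the one, C4 is double-bonded to C5, and C5 is double-bonded to an oxygen; in the other, C3 is double-bonded to C6, and C6 is double-bonded to an oxygen. On the right stands a single molecule, `CC[C@H:4]1[C:6](=O)[C@@:3](C)(CC)[C:5]1=O`, whose four-membered ring runs C4, C5, C3, C6 and back to C4. Two new bonds make that ring. C4-C6 links the hydrogen-bearing carbon to the central carbon of the other ketene, and C5-C3 links the remaining central carbon to the carbon with the methyl group. In the same step, C4-C5 drops to a single bond, and C3-C6 drops to a single bond. No atom leaves its partner. C5 and C6 now stand in the ring as ketone carbons, each flanked by C3 and C4. The product drawing marks C3 and C4 as stereocentres, each with its configuration given. By reaction energy is meant the difference between the separate, relaxed molecules of the two sides; one set of geometries, optimised at B3LYP-D3(BJ)/def2-SVP, serves both levels; electronic energies in the gas phase are used throughout. This step's reaction energy is -32.8 kcal/mol at B3LYP-D3(BJ)/def2-SVP and -25.4 kcal/mol at B3LYP-D3(BJ)/def2-TZVP: the reaction energy shifts by +7.4 kcal/mol. Over 52 counted steps of this class, shifts run from +6.0 kcal/mol to +8.0 kcal/mol in eight cases of ten, with a median of +6.9 kcal/mol; this step is among those counted and lies inside that span. Given a further step of the class, add 6.9 kcal/mol to the value at B3LYP-D3(BJ)/def2-SVP, and the result estimates that step's reaction energy at B3LYP-D3(BJ)/def2-TZVP, with a margin of 1.1 kcal/mol, as far as that span reaches from the median; such a margin covers the move from one level to the other and says nothing of the error left at the second. This step by the rule: -32.8 kcal/mol plus 6.9 kcal/mol comes to -25.9 kcal/mol; the value computed at B3LYP-D3(BJ)/def2-TZVP is -25.4 kcal/mol, 0.5 kcal/mol away, inside the margin. On the same geometries the more reliable ωB97M-V/def2-TZVP gives this step a reaction energy of -32.7 kcal/mol.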